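`CC(=O)N[CH:9]=[CH2:5].Fc1c(F)c(F)c([C:2](=[O:4])[O:6][OH:3])c(F)c1F`

C9 carries the acetamido nitrogen and is joined by the double bond to C5, a terminal methylene carbon. On the other partner, O3 is the outer oxygen of a peroxy group: it bears H3 and is bonded to O6, and O6 sits on the carbonyl carbon C2, whose carbonyl oxygen is O4. C2 in turn stands on a pentafluorophenyl ring. The reaction as drawn is `CC(=O)N[CH:9]=[CH2:5].Fc1c(F)c(F)c([C:2](=[O:4])[O:6][OH:3])c(F)c1F>>CC(=O)N[C@H:9]1[CH2:5][O:3]1.Fc1c(F)c(F)c([C:2]([OH:4])=[O:6])c(F)c1F`. The step drawn here, read from left to right, is an epoxidation of an alkene by a peracid (the Prilezhaev reaction). Three bonds form in it, C5-O3, C9-O3 and H3-O4, and two break, O3-H3 and O3-O6. O3 ends up bridging C5 and C9, and H3 ends up on O4. In the drawn acid, C2 is double-bonded to O6 and single-bonded to O4, and in the epoxide C5-C9 has dropped to a single bond.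

From these structures the forecaster reasoned that the nitrogen on C9 should make C5 electron rich. C5 would then attack O3 first, and C9 would lag with partial positive character. The forecaster expected H3 to move to O4 only with the rupture of O3-O6, and that should come somewhat later. The forecaster judged that the transition state would be early, with long forming distances and a geometry still close to the reactant complex. The forecaster expected a low barrier from a strongly electrophilic peracid and an alkene activated by the amide nitrogen. It reasoned that the path would run in one continuous stage, with proton migration and oxygen-oxygen cleavage following smoothly once the carbon-oxygen bond had begun to form.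

The calculation follows these atoms along the reaction path. The level is B3LYP-D3(BJ)/def2-SVP in the gas phase and the energies are given in electronic energy, unless something else is named; a barrier is counted from the complex of the two partners. The bond orders are of Wiberg's kind, in the IAO basis. Consider the distances from O3 to C5 and C9, together with the O3-O6 bond and the contact between H3 and O4. 3% into the stretch of the path in which the bonds change, the electronic energy at B3LYP-D3(BJ)/def2-SVP in the gas phase stands at 8.9 kcal/mol above the complex of the two partners; C5-O3 is 2.32 Å long (bond order 0.09), C9-O3 is 2.59 Å long (0.05), H3-O4 is 1.80 Å long (0.09), O3-H3 is 0.99 Å long (0.76), O3-O6 is 1.54 Å long (0.85).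

Where does the transition state lie? The transition state lies at 25% of the stretch of the path in which the bonds change. The blind forecast that the transition state would be early holds: the several forming and breaking bonds have made 22% of their change in bond order at the transition state, on average: by that measure (under 40% early, over 60% late) it is early; where it lies on the way, in per cent of the stretch, is another measure.

How high is that saddle point? The calculation gives a barrier in electronic energy above the complex of the two partners at ωB97M-V/def2-TZVP//B3LYP-D3(BJ)/def2-SVP in the gas phase that comes to 22.4 kcal/mol. The profile along the path has a barrier in electronic energy above the complex of the two partners at B3LYP-D3(BJ)/def2-SVP in the gas phase that comes to 14.1 kcal/mol. The blind forecast of 12.0 kcal/mol for the barrier in electronic energy above the complex of the two partners at B3LYP-D3(BJ)/def2-SVP in the gas phase came out 2.1 kcal/mol too low.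

Do C5-O3 and H3-O4 change together or one after the other? C5-O3 reaches half of its change at 33% of the stretch of the path in which the bonds change, and H3-O4 reaches half of its change at 84% of that stretch. As for the sequence of these two bonds, the blind forecast that C5-O3 would change before H3-O4 along the path holds: along the path C5-O3 changes before H3-O4. For the proton itself, along the path H3-O4 and O3-H3 change together. The second carbon, C9, has its own place in the sequence: along the path C9-O3 lags behind C5-O3, and C9-O3 reaches half of its change at 81% of the stretch of the path in which the bonds change. Regarding the shape of the profile, the blind forecast that the path would run in one stage does not hold: the path runs in two stages through a single transition state, with no minimum between them.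

The bonds to watch next are C9-O3, H3-O4 and O3-H3. 98% into the stretch of the path in which the bonds change, the electronic energy at B3LYP-D3(BJ)/def2-SVP in the gas phase stands at 28.2 kcal/mol below the complex of the two partners; C5-O3 is 1.39 Å long (bond order 0.98), C9-O3 is 1.82 Å long (0.62), H3-O4 is 1.02 Å long (0.67), O3-H3 is 1.57 Å long (0.18), O3-O6 is 2.45 Å long (0.01). The point at 98% of that stretch is not the path's end: its energy stands 32.3 kcal/mol above the minimum at the product end of the path. The step has a reaction energy in electronic energy between the minima at the two ends of the path at B3LYP-D3(BJ)/def2-SVP in the gas phase that comes to -60.5 kcal/mol.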